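Study note on this step, for later. Start with what the forecaster had: the structures, the bonds that change, the level, the medium and the question. It had no energy, no distance, no charge and no orbital from the calculation.

The step as drawn: `C[N:2]=[N+:1]=[N-:9].C/[CH:6]=[CH:4]/[N+](=O)[O-]>>C[N:2]1[N:1]=[N:9][C@@H:6](C)[C@@H:4]1[N+](=O)[O-]`. As drawn, from left to right, this step is a 1,3-dipolar cycloaddition of an azide to an alkene. Partner A is `C[N:2]=[N+:1]=[N-:9]`, which bears N1, N2 and N9, and partner B is `C/[CH:6]=[CH:4]/[N+](=O)[O-]`, which bears C4 and C6.

Read the drawing before anything else. In partner A, the methyl group sits on N2, N1 is the middle nitrogen and N9 is the far end of the chain. In partner B, C4 carries the nitro group and C6 carries the methyl group. Two bonds form, N2-C4 and N9-C6. That closes a five-membered ring running N2, N1, N9, C6, C4. N2-N1 drops to a single bond, and C4-C6 drops to a single bond. Each ring carbon keeps one hydrogen and its substituent, and N2 keeps its methyl group.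

Now the forecaster's line of thought. The forecaster reasoned that the two new bonds should form in the same step but unevenly. The forecaster argued that the nitro group on C4 would pull electron density out of the double bond. That should leave the methyl-bearing C6 as the electrophilic end, with the largest coefficient of the vacant orbital there. The forecaster mistook N9, because of its negative formal charge, for the most nucleophilic end, which in an azide is the substituted nitrogen, here N2. On that mistaken premise, the main interaction should be the filled orbital of partner A on N9 with the empty orbital of partner B on C6. From that the forecaster expected N9-C6 to be the shorter bond at the saddle point, with N2-C4 clearly longer.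

For the height, the forecaster reasoned that the nitro group should lower the barrier by narrowing the frontier-orbital gap. The methyl group and the lost conjugation should raise it again a little. The forecaster guessed a single figure from these opposing effects. The forecaster pictured bond formation as roughly midway. The forecaster concluded that the transition state would be central.

Now the calculation, beginning with geometry. Take N2-C4: the optimised structure has an N2-C4 distance of 2.13 Å at the transition state. The forecast of 2.40 Å for N2-C4 was 0.27 Å too long. On N9-C6, the same saddle point shows an N9-C6 distance of 2.04 Å. The forecast of 2.10 Å for N9-C6 was 0.06 Å too long, which counts as a hit. The closed ring at the end of the path has an N2-C4 distance of 1.41 Å at the product end of the path and an N9-C6 distance of 1.48 Å.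

Lengths give one view of the bonding, and the electrons give another. Bond orders are Wiberg bond orders in the IAO basis and charges are IAO charges, at B3LYP-D3(BJ)/def2-SVP. At the saddle point the new bonds carry a bond order of 0.34 for N2-C4 at the transition state and a bond order of 0.42 for N9-C6. The bonds inside the partners stand at a bond order of 1.44 for N2-N1, a bond order of 1.43 for C4-C6 and a bond order of 2.07 for N1-N9. N2-C4 has made 32% of its change in bond order, and N9-C6 has made 42% of its change in bond order. On average the two forming bonds stand at 37% of their change in bond order. The blind forecast that the transition state would be central does not hold: the saddle point is early. Along the path the bonds change in one stage.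

Then the charge passing between the two molecules: partner A has given up 0.05 e of charge at the transition state, and partner B has taken up 0.05 e of charge at the transition state. The frontier orbitals belong here as well. Partner A has the HOMO of partner A at -7.0 eV at B3LYP-D3(BJ)/def2-SVP and the LUMO of partner A at -0.8 eV at B3LYP-D3(BJ)/def2-SVP. Partner B has the HOMO of partner B at -8.0 eV at B3LYP-D3(BJ)/def2-SVP and the LUMO of partner B at -2.4 eV at B3LYP-D3(BJ)/def2-SVP. The gap from the HOMO of partner A to the LUMO of partner B at B3LYP-D3(BJ)/def2-SVP, 4.6 eV, is smaller than the gap from the HOMO of partner B to the LUMO of partner A at B3LYP-D3(BJ)/def2-SVP, 7.2 eV.

Energies come in at this point, and from here on energies are given in electronic energy at M06-2X/def2-TZVP//B3LYP-D3(BJ)/def2-SVP in the gas phase and a barrier is counted from the separated molecules, unless something else is named. The bill for reshaping the molecules opens with 23.5 kcal/mol of electronic energy to distort partner A into its transition-state shape at B3LYP-D3(BJ)/def2-SVP in the gas phase. Its counterpart is 9.7 kcal/mol of electronic energy to distort partner B into its transition-state shape at B3LYP-D3(BJ)/def2-SVP in the gas phase. The contact between them brings an electronic interaction energy of -21.5 kcal/mol between the two distorted partners at the transition state at B3LYP-D3(BJ)/def2-SVP in the gas phase.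

A side note on media, for later use. Going from the gas phase to a conductor-like polarizable continuum model of acetonitrile at B3LYP-D3(BJ)/def2-SVP, in electronic energy, raises the barrier, counted from the separated molecules, by 3.0 kcal/mol. Going from the gas phase to a conductor-like polarizable continuum model of toluene at B3LYP-D3(BJ)/def2-SVP, in electronic energy, raises the barrier, counted from the separated molecules, by 1.6 kcal/mol.

Across the whole step the calculation finds a reaction energy that comes to -29.7 kcal/mol between the separate, relaxed molecules of the two sides, in electronic energy at M06-2X/def2-TZVP//B3LYP-D3(BJ)/def2-SVP in the gas phase.

The remaining question is the height of the climb. One set of structures, the saddle point and the minima on both sides as optimised at B3LYP-D3(BJ)/def2-SVP, gives a barrier in electronic energy above the separated molecules in the gas phase of 11.6 kcal/mol at B3LYP-D3(BJ)/def2-SVP, 16.2 kcal/mol at B3LYP-D3(BJ)/def2-TZVP, 15.1 kcal/mol at M06-2X/6-311+G(d,p), 15.5 kcal/mol at ωB97X-D/def2-SVP and 19.0 kcal/mol at M06-2X/def2-TZVP. The blind forecast of 16.0 kcal/mol for the barrier in electronic energy above the separated molecules at M06-2X/def2-TZVP//B3LYP-D3(BJ)/def2-SVP in the gas phase was 3.0 kcal/mol too low.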